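On the nitrile oxide `N#C[C:9]#[N+:8][O-:7]`, the terminal carbon C9 carries a cyano group and is joined by a triple bond to N8. N8 is drawn with a formal positive charge and is bonded to O7, which is drawn with a formal negative charge. In the other partner, `CO/[CH:6]=[CH:1]/[N+](=O)[O-]`, a double bond joins C6 and C1: C6 bears a methoxy group and C1 bears a nitro group, each beside one hydrogen. Each molecule thus offers two reacting ends to the other, and two pairings are open.

On the nitro-bearing carbon at carbon path, C9-C1 forms and O7-C6 forms, leading to `CO[C@H:6]1[O:7][N:8]=[C:9](C#N)[C@@H:1]1[N+](=O)[O-]`, where the cyano-bearing C9 is bonded to the nitro-bearing C1 and O7 to the methoxy-bearing C6. On the nitro-bearing carbon at oxygen path, C9-C6 forms and O7-C1 forms, leading to `CO[C@@H:6]1[C:9](C#N)=[N:8][O:7][C@H:1]1[N+](=O)[O-]`, where O7 is bonded to the nitro-bearing C1 and C9 to the methoxy-bearing C6. Both products are five-membered rings, and in both C1-C6 drops to a single bond and C9-N8 drops to a double bond.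

From the structures alone one would expect the alkene to be polarized. The forecaster reasoned that the methoxy group on C6 would donate into the double bond and that the nitro group on C1 would pull in the same direction. It reasoned that C1 would then be the nucleophilic carbon and that C6 would be the electron-poor end. The forecaster expected the nitrile oxide to be polarized the other way, with C9 as the electrophilic end and O7 as the nucleophilic end. It thought that the cyano group would make C9 more electron-poor still. The forecaster reasoned that a bond from C1 to C9 and a bond from O7 to C6 would match these ends, whereas the rival pairing would set like onto like. The forecaster expected that the nitro-bearing carbon at carbon path would have the lower barrier, and it expected that electronic matching would dominate.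

Energies are given in electronic energy at ωB97M-V/def2-TZVP//B3LYP-D3(BJ)/def2-SVP in the gas phase, unless something else is named, and a barrier is counted from the separated molecules. Turning to the two barriers, the blind forecast that the nitro-bearing carbon at carbon path would have the lower barrier holds: the barrier in electronic energy above the separated molecules at ωB97M-V/def2-TZVP//B3LYP-D3(BJ)/def2-SVP in the gas phase on the nitro-bearing carbon at carbon path, 13.7 kcal/mol, is lower than that on the nitro-bearing carbon at oxygen path, 19.4 kcal/mol. The blind forecast of 4.0 kcal/mol for the gap by which the nitro-bearing carbon at carbon path would lie below the other, both barriers taken in electronic energy above the separated molecules at ωB97M-V/def2-TZVP//B3LYP-D3(BJ)/def2-SVP in the gas phase, came out 1.7 kcal/mol too small, which counts as a hit. In the calculation, the barrier in electronic energy above the separated molecules at ωB97M-V/def2-TZVP//B3LYP-D3(BJ)/def2-SVP in the gas phase of the nitro-bearing carbon at carbon path lies 5.7 kcal/mol below that of the nitro-bearing carbon at oxygen path, and the nitro-bearing carbon at carbon path is favoured over the nitro-bearing carbon at oxygen path, of the paths computed.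

What distinguishes the two transition states? Bond orders are Wiberg bond orders in the IAO basis and charges are IAO charges, at B3LYP-D3(BJ)/def2-SVP. At both transition states the reacting atoms form a ring of five atoms, and the two new bonds can be followed by their lengths. The optimised structures have 2.20 Å for C9-C1 and 2.41 Å for O7-C6 at the transition state of the nitro-bearing carbon at carbon path, and 2.08 Å for C9-C6 and 2.25 Å for O7-C1 at the transition state of the nitro-bearing carbon at oxygen path. The transition state is early in both paths.

Charges at the reacting atoms come next. The charge on C9 at the transition state of the nitro-bearing carbon at oxygen path, -0.01 e, and that at the transition state of the nitro-bearing carbon at carbon path, 0.00 e, are about the same. For the alkene carbons, the calculation places -0.17 e on C1 at the transition state of the nitro-bearing carbon at carbon path and 0.13 e on C6. It places -0.13 e on C1 at the transition state of the nitro-bearing carbon at oxygen path and 0.08 e on C6. At the oxygen terminus, the charge on O7 at the transition state of the nitro-bearing carbon at oxygen path, -0.23 e, is more positive than that at the transition state of the nitro-bearing carbon at carbon path, -0.30 e.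

Does the charge on O7 at the transition state go along with the barrier here?

In this pair the lower barrier in electronic energy above the separated molecules at ωB97M-V/def2-TZVP//B3LYP-D3(BJ)/def2-SVP in the gas phase goes with the more negative charge on O7 at the transition state.

Now the reaction energies. The reaction energy in electronic energy between the separate, relaxed molecules of the two sides at ωB97M-V/def2-TZVP//B3LYP-D3(BJ)/def2-SVP in the gas phase on the nitro-bearing carbon at oxygen path, -42.0 kcal/mol, is higher than that on the nitro-bearing carbon at carbon path, -47.0 kcal/mol. One further pair of barriers remains. The barrier in electronic energy above the separated molecules at B3LYP-D3(BJ)/def2-SVP in the gas phase on the nitro-bearing carbon at oxygen path, 16.2 kcal/mol, is higher than that on the nitro-bearing carbon at carbon path, 10.1 kcal/mol.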